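Which bonds change in this step? `[RhH2+:7]<-1<-2(<-[P:5](c3ccccc3[P:4]2(C)C)(C)C)(<-[OH:1]C)<-[CH2:3]=[CH:8]1Cn1ncc2c(SCc3cccnc3)nc[n:6]c21>>[RhH+:7]<-1([C@@H:8]([CH3:3])Cn2c3c(cn2)c(nc[n:6]3)SCc2cccnc2)(<-[OH:1]C)<-[P:5](C)(C)c2ccccc2[P:4]1(C)C` C3-H7 forms, and Rh7-H7 and Rh7-C3 pass into an agostic contact. The change drawn is an insertion of an alkene into one rhodium-hydrogen bond of a cationic dihydride. Now read what sits on the metal. At the start Rh7 bears bis(dimethylphosphino)benzene and methanol. Rh7 also carries H7 and a second, unnamed hydrogen, and it holds the alkene side-on through C3 and C8. C8 bears a methylene link to a ring nitrogen of a fused pair of rings, and N6 lies in the six-membered ring of that pair. At the start the alkene is already lined up with the bond from Rh7 to H7. Both energies and geometries were obtained with OrbMol v2, a neural network potential. The system is a singly charged cation, treated without a counterion.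

The forecaster saw the structures, the kind of step and a remark on the starting form, and no number. The metal looked like a crowded six-coordinate rhodium cation that needed little reorganisation and had no ligand to shed, and the positive charge seemed to make the alkene electrophilic, letting the hydride slide to C3 through a compact four-centre saddle point. That reasoning pointed to a low barrier. Hydrogen was expected on the unhindered terminal carbon and rhodium on C8, and the resulting secondary alkyl, with its bulky arm against the methyl groups on phosphorus, was thought to add some strain, partly offset by the electron-withdrawing nitrogen on the neighbouring carbon. The product was pictured as five-coordinate, and its open site was taken as a cost, repaid by the new carbon-hydrogen bond and by an agostic contact or a loose approach of N6 that might close a six-membered chelate. A moderately downhill step was therefore foreseen. The saddle point was judged fairly early, with Rh7-H7 stretching only modestly, as the hydrogen stayed bonded to the metal during transfer.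

What did the calculation find? OrbMol v2 approximates ωB97M-V/def2-TZVPD; a small network taught at this level on like steps corrected the electronic energies. How hard is the climb? Numbers mean gas-phase electronic energy, measured from the starting minimum. The step faces a 2.5 kcal/mol barrier. One initial conformer stands behind the barrier. The guess of 8.0 kcal/mol for the barrier came out 5.5 kcal/mol too high. The second minimum sits 3.8 kcal/mol below the first. From there the end minimum faces a barrier that comes to 6.3 kcal/mol for the way back. The guess of -8.0 kcal/mol for end minus start ended up 4.2 kcal/mol too low. In one direction, forward or back, the barrier is near the error of the method. Zero-point energy is not part of the electronic energies, while a hydrogen moves in this step.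

And how do the atoms travel? Rh7-H7 runs from 1.58 Å through 1.61 Å at the top to 1.85 Å. The forecast of 1.67 Å for Rh7-H7 at the saddle point lay 0.06 Å too long. The saddle-point length of C3-H7 is left out, as the method fixes it less well. At the finish C3-H7 measures 1.18 Å. At the top Rh7-C3 stands at 2.23 Å; it is 2.25 Å at the outset and 2.32 Å at the finish. At the end H7 and C3 are held by Rh7 in an agostic contact that is not drawn. At the outset C8-C3 is 1.38 Å, at the top 1.42 Å, at the finish 1.50 Å. Rh7-C8 passes from 2.16 Å at the top to 2.07 Å at the finish. Now turn to the chelate: Rh7-P5 is 2.36 Å at the outset, 2.32 Å at the top and 2.23 Å at the finish. Rh7-P4 moves from 2.25 Å through 2.29 Å at the top to 2.34 Å. Where does H1 stay? The distance H1···N6 keeps the value 1.8 Å from start to end. Forms with the ligands rearranged were not computed. The other steps of the cycle were not computed.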